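The reaction as drawn is `[N+](=O)(c1c([c:7]cc(c1)OCc1ccccc1)N(C[CH:5]=[CH2:4])C(=O)[N-]c1c(c(C)nn1C)[N+]#N)[O-]>>N1(C([N-]c2c([N+]#N)c(C)nn2C)=O)C[CH:5][CH2:4][c:7]2cc(cc([N+](=O)[O-])c12)OCc1ccccc1`. The aryl ring has its open valence at C7. The ring carbon next to C7 bears the urea nitrogen, and the next carbon around the ring bears the nitro group, while a benzyloxy group stands elsewhere on the same ring. The urea nitrogen also carries the allyl group, whose internal alkene carbon is C5 and whose terminal methylene is C4. The far side of the urea has a negatively charged nitrogen on a five-membered ring that bears a diazonium group. Between the drawn structures, the C4-C7 bond forms and C4-C5 turns into a single bond, with the radical centre now on C5. The reaction is a six-membered ring closure by an aryl radical onto an allyl group.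

From the structures, one would expect a very reactive aryl radical to add to the alkene with only a small intrinsic barrier. The forecaster argued that the short tether should add to that barrier by hindering approach to the alkene end. The forecaster reasoned that a strong new carbon-carbon bond gained for a weak pi bond should give an early transition state with a long forming bond.

The alkene bond gives the reference, with C4-C5 of length 1.32 Å at the path's reactant end. Next comes C4-C7 at 2.34 Å in the transition structure, beside C4-C5 at 1.34 Å in the transition state. The guess of 2.29 Å for C4-C7 lay 0.05 Å too short. The new ring appears with C4-C7 measuring 1.51 Å at the product end, alongside C4-C5 at 1.49 Å at the product end.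

Turning to the energies, barriers start from the starting minimum, as gas-phase electronic energy. Behind the energies and geometries stands the neural network potential OrbMol v2. The climb to the transition state comes out as a barrier of 3.9 kcal/mol. The blind forecast of 7.5 kcal/mol for the barrier lay 3.6 kcal/mol too high. For the overall change, the computation shows a -39.6 kcal/mol reaction energy, from the first minimum to the last. The barrier is that of a single initial conformer. The potential was fitted to ωB97M-V/def2-TZVPD.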